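`O=C1CC[N+:4](=[CH2:9])[N-:6]1.C[C:3]#[C:2]CC#N`

The bonds to make are C9-C2 and N6-C3, and the multiple bonds that each give up one bond are C9-N4, double to single, and C2-C3, triple to double: `O=C1CC[N+:4](=[CH2:9])[N-:6]1.C[C:3]#[C:2]CC#N>>C[C:3]1=[C:2](CC#N)[CH2:9][N:4]2CCC(=O)[N:6]21`. As drawn, from left to right, this step is a 1,3-dipolar cycloaddition of an azomethine imine to an alkyne. On the left stands a five-membered ring built from N4, N6, a carbonyl carbon and two methylene carbons. N4 carries the formal positive charge and a double bond out of the ring to the methylene end, C9. Its neighbour N6 carries the formal negative charge and is also bonded to the carbonyl carbon. The partner is a small open chain in which C3 and C2 are joined by the triple bond. C3 carries a methyl group, and C2 carries a methylene that ends in a cyano group. On the right stands one molecule with two five-membered rings that share both N4 and N6. The new ring runs N4, C9, C2, C3, N6. C9 is now a ring methylene between N4 and C2, and the methyl-bearing C3 sits directly on N6. N6 is bonded to C3, the carbonyl carbon and N4, and both nitrogens are neutral as drawn. Each reaction energy is taken between the separate, relaxed molecules of the two sides; the geometries come from B3LYP-D3(BJ)/def2-SVP and stay the same at both levels; all energies are electronic energies in the gas phase. This step's reaction energy is -62.6 kcal/mol at B3LYP-D3(BJ)/def2-SVP and -60.9 kcal/mol at ωB97M-V/def2-TZVP: the reaction energy shifts by +1.7 kcal/mol. For this class (137 counted steps), the shift has a median of +1.7 kcal/mol, eight of ten from +0.7 kcal/mol to +2.8 kcal/mol; this step, one of those counted, lies inside that span. For a further step in this class, add 1.7 kcal/mol to its reaction energy at B3LYP-D3(BJ)/def2-SVP to estimate the one at ωB97M-V/def2-TZVP, give or take 1.1 kcal/mol (how far the span above reaches from its median); it is the shift's spread that the margin measures: how near either level comes to the true value is another matter. Worked on this step, -62.6 kcal/mol plus 1.7 kcal/mol makes -60.9 kcal/mol: the value at ωB97M-V/def2-TZVP, to the tenth.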